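Bonds to make and break in `N#C/[CH:8]=[CH:5]/C(F)(F)F.FC(F)(F)[C:2](=[O:3])[O:7][OH:6]>>N#C[C@@H:8]1[C@@H:5](C(F)(F)F)[O:6]1.FC(F)(F)[C:2]([OH:3])=[O:7]`: C8-O6, C5-O6 and H6-O3 are to form, O6-H6 and O6-O7 are to break. The step drawn here, read from left to right, is an epoxidation of an alkene by a peracid (the Prilezhaev reaction).

The alkene, `N#C/[CH:8]=[CH:5]/C(F)(F)F`, has one substituent on each end of its double bond. C8 bears a hydrogen and the cyano group, C5 bears a hydrogen and the trifluoromethyl group, and the two groups stand trans across C8-C5 as drawn. The peracid, `[O:3]=[C:2]([O:7][OH:6])C(F)(F)F`, has C2 at its centre: C2 carries a trifluoromethyl group of its own, a double bond to O3 and a single bond to O7. O7 is joined to O6, and O6 carries H6. O6 is the atom that passes to the alkene: it gives up O7 and H6 and takes on C8 and C5. H6 passes to O3, the carbonyl oxygen of the same molecule. In the acid part, C2-O3 drops to a single bond and O7-C2 rises to a double bond. On the alkene side, C8-C5 drops to a single bond. Two molecules come out. One, `N#C[C@H:8]1[O:6][C@@H:5]1C(F)(F)F`, has a new three-membered ring of C8, C5 and O6, with the cyano group on C8 and the trifluoromethyl group on C5. The other, `[O:7]=[C:2]([OH:3])C(F)(F)F`, is a carboxylic acid: C2 keeps its trifluoromethyl group, and the new acid hydrogen (the former H6) stands on O3.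

Electronic energies in the gas phase, barriers from the separated molecules; both levels on geometries from B3LYP-D3(BJ)/def2-SVP. +13.9 kcal/mol: by so much this step's barrier moves from B3LYP-D3(BJ)/def2-SVP, 15.2 kcal/mol, to ωB97M-V/def2-TZVP, 29.1 kcal/mol. In its class, 149 steps computed alike, the same change comes to +12.4 kcal/mol in the median and to between +10.9 kcal/mol and +13.4 kcal/mol in eight of ten: this step lies over the upper end of that span. What to allow for on a next step of this class computed alike: 1.5 kcal/mol around the barrier at B3LYP-D3(BJ)/def2-SVP with the class's median added, as in eight of ten or more of these steps. Tried on this step: 27.6 kcal/mol expected, 29.1 kcal/mol found at ωB97M-V/def2-TZVP: off by 1.5 kcal/mol, inside the allowance.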